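`C[c:6]1[n:3][n:5][n:4](-c2ccccc2C(F)F)[n:7]1`

Start with what the drawing shows. A methyl group sits on C6, and N4 carries a benzene ring with a difluoromethyl group ortho to the point of attachment. C6 and N4 are both members of a five-membered ring made up of C6, N3, N5, N4 and N7. The step as drawn is `C[c:6]1[n:3][n:5][n:4](-c2ccccc2C(F)F)[n:7]1>>C[C:6]#[N+:7][N-:4]c1ccccc1C(F)F.[N:3]#[N:5]`. The step drawn here, read from left to right, is a loss of dinitrogen from a 2-substituted tetrazole to a nitrile imine. C6-N3 and N4-N5 break, N3 and N5 leave as dinitrogen, and C6, N7 and N4 remain joined, with the methyl group still on C6 and the benzene ring still on N4.

What could anyone make of that from the structures alone? The forecaster judged that the main cost would be the ring fragmentation itself, and that the groups on C6 and N4 would make small adjustments to it. The forecaster reasoned that C6-N3 would stretch first, because breaking it would let C6-N7 tighten toward a triple bond. The forecaster mistakenly argued that breaking N4-N5 alone would leave a localized nitrogen anion next to an unformed triple bond; in fact a negative charge on N4 would be delocalized into the benzene ring and toward C6. The forecaster thought that the gain from dinitrogen would be offset by the high energy of the nitrile imine, so the transition state should sit near the middle of the path. The forecaster concluded that the step would run in a single stage, through one saddle with no intermediate.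

Now the numbers, taken on no one's word. Unless something else is named, an energy here is an electronic energy at B3LYP-D3(BJ)/def2-SVP in the gas phase and a barrier is counted from the minimum at the reactant end of the path. By bond order is meant the Wiberg bond order in the IAO basis.

What does the calculation give for C6-N3 and N4-N5 near the reactant end? 1% of the way along the stretch of the path in which the bonds change, the electronic energy at B3LYP-D3(BJ)/def2-SVP in the gas phase lies 8.8 kcal/mol above the minimum at the reactant end of the path; C6-N3 measures 1.37 Å (bond order 1.28), N4-N5 measures 1.42 Å (1.16).

Does C6-N3 really go first? The blind forecast that C6-N3 would change before N4-N5 along the path does not hold: along the path N4-N5 changes before C6-N3. N4-N5 reaches half of its change at 32% of the stretch of the path in which the bonds change; C6-N3 reaches half of its change at 55% of that stretch.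

Does the path stop at an intermediate along the way? The blind forecast that the path would run in one stage holds: along the path the bonds change in one stage.

Where does the transition state lie? The transition state comes at 60% of the stretch of the path in which the bonds change. The bonds to inspect there are C6-N3 and N4-N5. 60% of the way along the stretch of the path in which the bonds change, the electronic energy at B3LYP-D3(BJ)/def2-SVP in the gas phase lies 34.7 kcal/mol above the minimum at the reactant end of the path; C6-N3 measures 1.76 Å (bond order 0.56), N4-N5 measures 2.19 Å (0.31). On the position of the saddle, the blind forecast that the transition state would be central does not hold: early or late is judged here by the bond orders: on average the two breaking bonds have come 67% of their way at the transition state (early under 40%, late over 60%), which makes it late; the place on the way, in per cent of the stretch, is a second measure.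

How high is that saddle? The calculation gives a barrier of 43.4 kcal/mol in electronic energy above the minimum at the reactant end of the path at ωB97M-V/def2-TZVP//B3LYP-D3(BJ)/def2-SVP in the gas phase. Beside it stands a barrier of 34.7 kcal/mol in electronic energy above the minimum at the reactant end of the path at B3LYP-D3(BJ)/def2-SVP in the gas phase. The blind forecast of 42.0 kcal/mol for the barrier in electronic energy above the minimum at the reactant end of the path at B3LYP-D3(BJ)/def2-SVP in the gas phase lies 7.3 kcal/mol over the calculated value.

The point at 60% of the stretch of the path in which the bonds change is not the path's end: its energy stands 22.6 kcal/mol above the minimum at the product end of the path. The step has a 12.1 kcal/mol reaction energy in electronic energy between the minima at the two ends of the path at B3LYP-D3(BJ)/def2-SVP in the gas phase.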